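The forecaster had the drawn structures, the bonds that change, the method and the medium, and none of the calculated numbers. The starting material is `Brc1ccc([C@H:2]2[CH:9]=[CH:3][CH2:8][N:6]=[N:5]2)cc1`, a six-membered ring that holds two nitrogens joined by a double bond, one carbon-carbon double bond, a methylene carbon C8 and a carbon C2 that carries the bromophenyl group. The products are the diene `[CH2:8]=[CH:3]/[CH:9]=[CH:2]\c1ccc(Br)cc1` and dinitrogen, `[N:6]#[N:5]`. Reading one drawing against the other, C2-N5 breaks and C8-N6 breaks. C2-C9 rises to a double bond and C3-C8 rises to a double bond, while C9-C3 drops to a single bond. The two nitrogens leave as a molecule with a triple bond between them. No new bond between heavy atoms is made.

From this the forecaster reasoned that the ring would give up dinitrogen in one pericyclic event. It reasoned that the cost would be bond breaking alone, and that the growing nitrogen molecule and the growing diene should repay part of that cost on the way up. The forecaster argued that the aryl group on C2 would spread out whatever radical or positive character develops there, whereas the methylene C8 would have no such help. It therefore expected the bond at the benzylic carbon to be stretched further at the saddle point than the bond at the methylene carbon. The forecaster judged that the release of dinitrogen should make the reaction strongly favourable, so that the transition state should not come late. It thought that both bonds would nevertheless be stretched a good way from their resting lengths, and so it expected a central transition state. For the barrier, the forecaster mistakenly assumed that extrusions of this kind would need gentle heating (such rings typically lose dinitrogen even below room temperature), and it expected the benzylic help to keep the value toward the bottom of the range it had in mind.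

Now to the optimised structures, beginning with the geometry. In the ring before anything happens, the calculation has C2-N5 at 1.53 Å at the reactant end of the path and C8-N6 at 1.50 Å. At the saddle point the benzylic bond comes out as C2-N5 at 1.96 Å at the transition state. On this distance, the forecast of 2.30 Å for C2-N5 was 0.34 Å too long. The bond at the methylene end is found as C8-N6 at 1.71 Å. The forecast of 2.10 Å for C8-N6 was 0.39 Å too long. The saddle point itself carries a single imaginary frequency of 483i cm-1, and in that motion C2-N5 makes up 51% of the stretching of the two breaking bonds in the imaginary mode. Along the whole route the path has a single stage.

Lengths tell one side of the matter, and the sharing of electrons tells another. A word on terms: by bond order is meant the Wiberg bond order in the IAO basis, by charge the IAO charge, at B3LYP-D3(BJ)/def2-SVP. The two bonds to nitrogen show a bond order of 0.50 for C2-N5 at the transition state and a bond order of 0.67 for C8-N6. The carbon chain that becomes the diene has a bond order of 1.26 for C2-C9, a bond order of 1.62 for C9-C3 and a bond order of 1.21 for C3-C8. Between the nitrogens the computed structure has a bond order of 2.34 for N6-N5. How far have the two bonds to nitrogen come? C2-N5 has made 45% of its change in bond order, and C8-N6 has made 30% of its change in bond order. For the pair, the two breaking bonds have made 37% of their change in bond order on average. The same analysis returns a synchronicity of 0.80 at the transition state. As to where the saddle point lies along the way, the blind forecast that the transition state would be central does not hold: this is an early transition state.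

What remains is the height of the climb and what lies beyond it. For the convention, energies are given in free energy (low modes after Grimme, 1 atm) at ωB97M-V/def2-TZVP//B3LYP-D3(BJ)/def2-SVP in the gas phase, unless something else is named, and a barrier is counted from the minimum at the reactant end of the path. Across the whole step the calculation finds a reaction energy in free energy (low modes after Grimme, 1 atm) between the minima at the two ends of the path at ωB97M-V/def2-TZVP//B3LYP-D3(BJ)/def2-SVP in the gas phase that comes to -43.3 kcal/mol. To reach the saddle point the ring has to pay a barrier of 11.3 kcal/mol in free energy (low modes after Grimme, 1 atm) above the minimum at the reactant end of the path at ωB97M-V/def2-TZVP//B3LYP-D3(BJ)/def2-SVP in the gas phase. Here the blind forecast of 27.0 kcal/mol for the barrier in free energy (low modes after Grimme, 1 atm) above the minimum at the reactant end of the path at ωB97M-V/def2-TZVP//B3LYP-D3(BJ)/def2-SVP in the gas phase was 15.7 kcal/mol too high.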